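Let us put the reaction on the board: `C/[N:5]=[NH+:3]/[C-:4](N)N.[CH4:1]>>C[N:5]([NH:3][CH:4](N)N)[CH3:1]`. Start with the left-hand partner. C4 carries two amino groups and a formal negative charge, and it is bonded to N3. N3 carries one hydrogen and a formal positive charge, and a double bond joins it to N5. N5 in turn carries a methyl group. The other partner is methane, with C1 as its carbon and H1 as one of its four hydrogens.

On the right of the arrow, C4 carries the former H1 and both amino groups, N3 still has its hydrogen, and N5 carries two methyl groups, the one it had and C1. So two bonds must form, C4-H1 and C1-N5, and one must break, C1-H1. The two atoms that take up the fragments of methane, C4 and N5, are both neighbours of N3. The amino groups on C4 and the methyl group on N5 take part in no bond change as drawn. As drawn, C4 ends with four single bonds, to the two amino nitrogens, to N3 and to the former H1. N5 ends with three single bonds, to its two methyl carbons and to N3. Neither formal charge of the left-hand partner remains on the right of the arrow.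

We have the atoms; what we lack is the path between the two sides of the arrow. The level is B3LYP-D3(BJ)/def2-SVP in the gas phase and the energies are given in electronic energy, unless something else is named; a barrier is counted from the complex of the two partners. Throughout, by bond order is meant the Wiberg bond order in the IAO basis.

We walk the path from the reactant end and keep our eyes on the three bonds just named, C4-H1, C1-N5 and C1-H1. 25% into the stretch of the path in which the bonds change, the electronic energy at B3LYP-D3(BJ)/def2-SVP in the gas phase stands at 45.6 kcal/mol above the complex of the two partners; C4-H1 is 1.54 Å long (bond order 0.24), C1-N5 is 2.40 Å long (0.17), C1-H1 is 1.23 Å long (0.72).

Where does the transition state lie? The transition state lies at 36% of the stretch of the path in which the bonds change. How high does that saddle stand? The calculation gives a barrier of 53.5 kcal/mol in electronic energy above the complex of the two partners at B3LYP-D3(BJ)/def2-SVP in the gas phase. Beside it stands a barrier of 57.3 kcal/mol in electronic energy above the complex of the two partners at ωB97M-V/def2-TZVP//B3LYP-D3(BJ)/def2-SVP in the gas phase. How far have the bond changes come at that point? Judged by how far the bond changes have come at the transition state, 55% on average (under 40% early, over 60% late), the transition state is central; the per cent of the stretch says where it lies on the way, which is another measure. The path has a single stage.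

Past the saddle we return to C1 and its partners in this step, H1 and N5. 74% into the stretch of the path in which the bonds change, the electronic energy at B3LYP-D3(BJ)/def2-SVP in the gas phase stands at 37.1 kcal/mol above the complex of the two partners; C4-H1 is 1.10 Å long (bond order 0.87), C1-N5 is 2.05 Å long (0.77), C1-H1 is 1.98 Å long (0.05). The point at 74% of that stretch is not the path's end: its energy stands 53.1 kcal/mol above the minimum at the product end of the path. The calculation finds a -16.0 kcal/mol reaction energy in electronic energy between the minima at the two ends of the path at B3LYP-D3(BJ)/def2-SVP in the gas phase.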